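Let us begin with what all four paths share. You start from the same two molecules, the diene `CC(=O)O/[CH:9]=[CH:6]/[CH:2]=[CH:3]/C` and the alkene `C/[CH:4]=[CH:7]/[N+](=O)[O-]`, and every path ends in a six-membered ring that carries an acetoxy group, two methyl groups and a nitro group, with one carbon-carbon double bond left in the ring. What does each molecule bring? The two ends of the diene are C9, with the acetoxy group, and C3, with a methyl group. In the alkene, C4 carries a methyl group and C7 carries the nitro group. On every path, C2-C6 rises to a double bond, and C3-C2, C6-C9 and C4-C7 drop to a single bond.

Where, then, is the fork? There are two ways to join the ends. Path 1 and path 2 form C3-C4 and C9-C7, while path 3 and path 4 form C3-C7 and C9-C4. Each pair divides again by name: path 1 and path 3 are endo, path 2 and path 4 are exo. On all four, the reacting atoms form a ring of six atoms at the transition state. The product side of path 2 is `CC(=O)O[C@H]1C=C[C@@H](C)[C@@H](C)[C@@H]1[N+](=O)[O-]`, that of path 4 is `CC(=O)O[C@@H]1C=C[C@H](C)[C@@H]([N+](=O)[O-])[C@@H]1C`, that of path 1 is `CC(=O)O[C@@H]1C=C[C@H](C)[C@@H](C)[C@@H]1[N+](=O)[O-]`, and that of path 3 is `CC(=O)O[C@H]1C=C[C@@H](C)[C@@H]([N+](=O)[O-])[C@@H]1C`.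

You now have three open questions. How far have the new bonds come at each transition state? How high is each barrier? And what goes along with those barriers?

Take the bonds now, with one convention in hand: the charges are IAO charges and the bond orders are of Wiberg's kind, in the IAO basis, at B3LYP-D3(BJ)/def2-SVP. On the exo path that forms C3-C4, C3-C4 has made 45% of its change in bond order at the transition state of path 2, and C9-C7 has made 26% of its change in bond order. Which of the two new bonds has come further? At the transition state of path 2, C9-C7 is less advanced than C3-C4. Turn to the other exo path: C3-C7 has made 29% of its change in bond order at the transition state of path 4, and C9-C4 has made 42% of its change in bond order. Now the endo path that forms C3-C4: C3-C4 has made 44% of its change in bond order at the transition state of path 1, and C9-C7 has made 26% of its change in bond order. Ask the same question here, and the calculation replies that at the transition state of path 1, C9-C7 is less advanced than C3-C4. On the remaining endo path, C3-C7 has made 29% of its change in bond order at the transition state of path 3, and C9-C4 has made 41% of its change in bond order. Where do these saddle points stand along their paths? The transition state is early in all four paths.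

Now for the heights. What follows is electronic energy at ωB97M-V/def2-TZVP on geometries from B3LYP-D3(BJ)/def2-SVP in the gas phase wherever nothing else is named, with each barrier counted from the separated molecules. Path 2 has a barrier on path 2 of 15.2 kcal/mol in electronic energy above the separated molecules at ωB97M-V/def2-TZVP//B3LYP-D3(BJ)/def2-SVP in the gas phase. It ends with a reaction energy on path 2 of -46.1 kcal/mol in electronic energy between the separate, relaxed molecules of the two sides at ωB97M-V/def2-TZVP//B3LYP-D3(BJ)/def2-SVP in the gas phase. Path 4 has a barrier on path 4 of 15.7 kcal/mol in electronic energy above the separated molecules at ωB97M-V/def2-TZVP//B3LYP-D3(BJ)/def2-SVP in the gas phase. It ends with a reaction energy on path 4 of -48.7 kcal/mol in electronic energy between the separate, relaxed molecules of the two sides at ωB97M-V/def2-TZVP//B3LYP-D3(BJ)/def2-SVP in the gas phase. Path 1 has a barrier on path 1 of 14.2 kcal/mol in electronic energy above the separated molecules at ωB97M-V/def2-TZVP//B3LYP-D3(BJ)/def2-SVP in the gas phase. It ends with a reaction energy on path 1 of -44.7 kcal/mol in electronic energy between the separate, relaxed molecules of the two sides at ωB97M-V/def2-TZVP//B3LYP-D3(BJ)/def2-SVP in the gas phase. Path 3 has a barrier on path 3 of 16.4 kcal/mol in electronic energy above the separated molecules at ωB97M-V/def2-TZVP//B3LYP-D3(BJ)/def2-SVP in the gas phase. It ends with a reaction energy on path 3 of -45.1 kcal/mol in electronic energy between the separate, relaxed molecules of the two sides at ωB97M-V/def2-TZVP//B3LYP-D3(BJ)/def2-SVP in the gas phase.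

How do the two paths that form C3-C4 compare? The barrier in electronic energy above the separated molecules at ωB97M-V/def2-TZVP//B3LYP-D3(BJ)/def2-SVP in the gas phase of path 1 and that of path 2 lie 1.0 kcal/mol apart, which counts as about the same, and path 1 and path 2 lie too close to name a winner. And the paths that form C3-C7, each set beside path 1? Going from path 4 to path 1 lowers the barrier in electronic energy above the separated molecules at ωB97M-V/def2-TZVP//B3LYP-D3(BJ)/def2-SVP in the gas phase by 1.5 kcal/mol, from 15.7 kcal/mol to 14.2 kcal/mol. In the same way, going from path 3 to path 1 lowers the barrier in electronic energy above the separated molecules at ωB97M-V/def2-TZVP//B3LYP-D3(BJ)/def2-SVP in the gas phase by 2.2 kcal/mol, from 16.4 kcal/mol to 14.2 kcal/mol.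

Now look at one atom across all four saddle points: C3, the end of the diene that carries the methyl group. In rising order of the charge on C3 at the transition state: path 1, -0.11 e, and path 2, -0.10 e, about the same; path 3, -0.07 e, and path 4, -0.07 e, about the same. Does the charge on C3 at the transition state go along with the barrier?

Among the four paths, in every pair that differs in both, the lower barrier in electronic energy above the separated molecules at ωB97M-V/def2-TZVP//B3LYP-D3(BJ)/def2-SVP in the gas phase goes with the more negative charge on C3 at the transition state.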